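What exactly changes in this molecule when its ring opens, and how high is the barrier?

Let us start with what the drawing shows at the labelled atoms of `COC(OC)[C@@H:1]1[CH2:9][C:2](c2ccccc2)=[N:3]1>>COC(OC)/[CH:1]=[N:3]\[C:2](c1ccccc1)=[CH2:9]`: a phenyl group sits on C2, while C1 bears one hydrogen and a dimethoxymethyl group, which is a carbon with two methoxy groups on it. The step drawn here, read from left to right, is a four-electron ring opening of a 1-azetine.

Now take the molecule on the left slowly, one atom at a time. It holds a four-membered ring. That ring runs from C1 to C9, on to C2, on to N3 and back to C1. C9 is a methylene carbon with two hydrogens, and it links C1 to C2. C2 and N3 share the one double bond of the ring, and N3 carries no hydrogen. C1 has four different neighbours: its hydrogen, the dimethoxymethyl carbon, C9 and N3. It is therefore a stereocentre as drawn, and the drawing gives it one definite configuration. The phenyl group and the two methoxy groups are drawn unchanged on both sides of the arrow.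

All four bonds of the ring change in this one step. C9-C1 breaks, and it is the one bond that is lost outright. C9-C2 rises to a double bond. N3-C1 rises to a double bond. C2-N3 drops to a single bond.

What is new on the right is an open chain with two double bonds: C2 bears the phenyl group and a terminal methylene, and C1, with its hydrogen and dimethoxymethyl group, is now a doubly bonded carbon.

Counted from the reactant at its lowest located minimum: electronic energies, gas phase, geometries from B3LYP-D3(BJ)/def2-SVP throughout. -1.9 kcal/mol: by so much this step's barrier moves from B3LYP-D3(BJ)/def2-SVP, 39.5 kcal/mol, to B3LYP-D3(BJ)/def2-TZVP, 37.6 kcal/mol. Among the 328 steps of its class computed alike the median move is -1.3 kcal/mol; between -1.7 kcal/mol and -0.7 kcal/mol lie eight of ten: this step lies under the lower end of that span. The barrier at B3LYP-D3(BJ)/def2-SVP with the class's median added came within 0.6 kcal/mol of the barrier at B3LYP-D3(BJ)/def2-TZVP in eight of ten or more of these steps: allow for as much on a next step of the class. For this step the sum is 38.2 kcal/mol and the barrier at B3LYP-D3(BJ)/def2-TZVP 37.6 kcal/mol: 0.6 kcal/mol apart, within the allowance.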